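Exam question: for the step `C[CH2:8][OH:7].CC(C)[C:9](C1CC1)=[O:2]>>C[CH:8]=[O:7].CC(C)[C@H:9](C1CC1)[OH:2]`, what barrier and what reaction energy does the calculation give at each of three levels of theory?

On the left, C8 carries a methyl group, the hydroxyl oxygen O7 and H8, and H7 sits on O7. In the partner molecule, C9 is a carbonyl carbon, double-bonded to O2, and it bears an isopropyl group and a three-membered carbon ring. On the right, C9 holds the former H8 and O2 holds the former H7. Two bonds break, H8-C8 and O7-H7, and two form, H8-C9 and H7-O2. C8-O7 rises to a double bond and C9-O2 drops to a single bond. So H8 passes from carbon to carbon and H7 passes from oxygen to oxygen.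

As drawn, from left to right, this step is an uncatalysed transfer of two hydrogens from an alcohol to a carbonyl group.

How high is the saddle point of this step, and where does the right-hand side lie? The saddle point and the minima on both sides were optimised at B3LYP-D3(BJ)/def2-SVP, and each further level is a single point on those structures. Here the level is B3LYP-D3(BJ)/def2-SVP in the gas phase, energies are told in electronic energy and a barrier is measured from the separated molecules, save where something else is named. For the saddle point the calculation gives a barrier of 21.9 kcal/mol at B3LYP-D3(BJ)/def2-SVP in the gas phase, in electronic energy, above the separated molecules. The step has a reaction energy of 7.0 kcal/mol at B3LYP-D3(BJ)/def2-SVP in the gas phase, in electronic energy, between the separate, relaxed molecules of the two sides.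

What do the two numbers become when the basis set alone is changed? On those geometries the step shows a barrier of 27.1 kcal/mol at B3LYP-D3(BJ)/def2-TZVP//B3LYP-D3(BJ)/def2-SVP in the gas phase, in electronic energy, above the separated molecules. For the two sides the calculation yields a reaction energy of 7.5 kcal/mol at B3LYP-D3(BJ)/def2-TZVP//B3LYP-D3(BJ)/def2-SVP in the gas phase, in electronic energy, between the separate, relaxed molecules of the two sides. Set against B3LYP-D3(BJ)/def2-SVP, B3LYP-D3(BJ)/def2-TZVP//B3LYP-D3(BJ)/def2-SVP raises the barrier, counted from the separated molecules, by 5.2 kcal/mol; both barriers are in electronic energy in the gas phase.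

And when the basis set stays and the functional is changed? On the same geometries the saddle point comes out with a barrier of 23.9 kcal/mol at PBE0-D3(BJ)/def2-TZVP//B3LYP-D3(BJ)/def2-SVP in the gas phase, in electronic energy, above the separated molecules. The two sides are separated by a reaction energy of 7.5 kcal/mol at PBE0-D3(BJ)/def2-TZVP//B3LYP-D3(BJ)/def2-SVP in the gas phase, in electronic energy, between the separate, relaxed molecules of the two sides. Set against B3LYP-D3(BJ)/def2-SVP, PBE0-D3(BJ)/def2-TZVP//B3LYP-D3(BJ)/def2-SVP raises the barrier, counted from the separated molecules, by 2.0 kcal/mol; both barriers are in electronic energy in the gas phase.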